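`[CH:4]1=[CH:5][CH2:7][S:8][CH:2]=[CH:3]1`

Notes on one swap at C4. The two starting rings are `[CH:4]1=[CH:5][CH2:7][S:8][CH:2]=[CH:3]1` and `CC(C)(C)O[C:4]1=[CH:5][CH2:7][S:8][CH:2]=[CH:3]1`. Reading the drawing: both are six-membered rings holding one sulfur, S8, which sits between the saturated carbon C7 and the alkene carbon C2. C3-C2 and C5-C4 are the two ring double bonds, and C7 is bonded to C5. The one difference stands on C4: a hydrogen in one member, a tert-butoxy group attached through its oxygen in the other.

The step as drawn for the hydrogen member is `[CH:4]1=[CH:5][CH2:7][S:8][CH:2]=[CH:3]1>>[CH:4](/[CH:5]=[CH2:7])=[CH:3]/[CH:2]=[S:8]`, and the tert-butoxy member has the same bond changes. S8-C7 breaks and the ring opens to a chain. C7-C5 rises to a double bond, C4-C3 rises to a double bond, and S8-C2 rises to a double bond. C5-C4 drops to a single bond, and C3-C2 drops to a single bond. The chain ends in a methylene at C7 and a carbon-sulfur double bond at the other end.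

Where the change sits: C4 is on neither end of S8-C7. It is next to C5, and C5 is the neighbour of C7.

The forecaster reasoned that S8-C7 would be polarised at the transition state. The forecaster expected sulfur to draw electron density toward the forming carbon-sulfur double bond. The forecaster pictured C7, C5 and C4 as an electron-poor allylic fragment. The forecaster argued that the oxygen lone pair on C4 should feed directly into that fragment. In the reactant the same group would donate only into C5, and the forecaster judged that a much weaker interaction. The forecaster concluded that the tert-butoxy member would have the lower barrier, and it guessed a size for the gap.

Energies are given in electronic energy at ωB97M-V/def2-TZVP//B3LYP-D3(BJ)/def2-SVP in the gas phase and a barrier is counted from the reactant at its lowest located minimum, unless something else is named. The blind forecast that the tert-butoxy member would have the lower barrier holds: the barrier in electronic energy above the reactant at its lowest located minimum at ωB97M-V/def2-TZVP//B3LYP-D3(BJ)/def2-SVP in the gas phase for the hydrogen member, 31.9 kcal/mol, is higher than that for the tert-butoxy member, 27.9 kcal/mol. As for the size of the gap, the blind forecast of 2.5 kcal/mol for the gap by which the tert-butoxy member would lie below the other, both barriers taken in electronic energy above the reactant at its lowest located minimum at ωB97M-V/def2-TZVP//B3LYP-D3(BJ)/def2-SVP in the gas phase, came out 1.5 kcal/mol too small, which counts as a hit.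

Going from the one member to the other, the barrier in electronic energy above the reactant at its lowest located minimum at ωB97M-V/def2-TZVP//B3LYP-D3(BJ)/def2-SVP in the gas phase of the tert-butoxy member lies 4.0 kcal/mol below that of the hydrogen member. For comparison, the barrier in electronic energy above the reactant at its lowest located minimum at B3LYP-D3(BJ)/def2-SVP in the gas phase for the tert-butoxy member, 19.4 kcal/mol, is lower than that for the hydrogen member, 24.1 kcal/mol.

Now the two transition states. The charges are IAO charges and the bond orders are of Wiberg's kind, in the IAO basis, at B3LYP-D3(BJ)/def2-SVP. How far along is each one? The transition state is late in both members. At the product end of the step, the reaction energy in electronic energy between the reactant and the product, each at its lowest located minimum at ωB97M-V/def2-TZVP//B3LYP-D3(BJ)/def2-SVP in the gas phase for the hydrogen member, 18.2 kcal/mol, is higher than that for the tert-butoxy member, 15.0 kcal/mol.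

Back at the transition state, take the two ends of S8-C7 one at a time. At the carbon end, the charge on C7 at the transition state of the hydrogen member, -0.21 e, and that at the transition state of the tert-butoxy member, -0.20 e, are about the same. Then the sulfur end, where the charge on S8 at the transition state of the tert-butoxy member, -0.08 e, is more negative than that at the transition state of the hydrogen member, -0.02 e.

Does the charge on S8 at the transition state go along with the barrier in this pair?

In this pair the lower barrier in electronic energy above the reactant at its lowest located minimum at ωB97M-V/def2-TZVP//B3LYP-D3(BJ)/def2-SVP in the gas phase goes with the more negative charge on S8 at the transition state.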